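On the drawing of this step, `C[CH3:1].[H]/[N:9]=[CH:3]/[C:6](O)=[C:5]=C>>C=[C:5](/[C:6](O)=[CH:3]\[NH2:9])[CH2:1]C`, one partner is plain ethane, with a methyl group on C1, and the other carries a hydroxyl group on C6, the carbon that stands between the imine carbon C3 and the allene carbon C5. The bonds that change in this step: a carbon-carbon bond forms, a hydrogen-nitrogen bond forms, a carbon-hydrogen bond breaks, a carbon-carbon single bond becomes a double bond, a carbon-carbon double bond becomes a single bond and a carbon-nitrogen double bond becomes a single bond; the members of its class, steps that start from two molecules, drawn from a public data set and recomputed here, share this pattern. The class takes in which changing bonds share an atom and leaves out all else in a structure; in size the members go up to 9 non-hydrogen atoms. Ethane brings C1, which bears the hydrogen H1 that moves in this step. The second molecule is an open chain: N9 carries one hydrogen and is double-bonded to C3, C3 carries one hydrogen and is joined by a single bond to C6, and C6 is double-bonded to C5, which is in turn double-bonded to a terminal methylene carbon. C1-H1 breaks and H1 passes to N9, where N9-H1 forms. C1-C5 forms at the central carbon of the allene. N9-C3 drops to a single bond, C6-C3 rises to a double bond and C6-C5 drops to a single bond. At the saddle point the reacting atoms form a ring of six atoms: C1, H1, N9, C3, C6 and C5. New in the product are an amino group on C3, an ethyl group on C5 and a double bond from C3 to the hydroxyl-bearing C6. The geometries come from B3LYP-D3(BJ)/def2-SVP; the barriers, electronic energies in the gas phase, count from the separated molecules. 57.3 kcal/mol at B3LYP/def2-SVP, 50.4 kcal/mol at B3LYP-D3(BJ)/def2-SVP: this step's barrier moves by -6.9 kcal/mol between the two. Of its class 51 steps are computed alike: for them that move has a median of -6.1 kcal/mol, and eight of ten lie between -7.5 kcal/mol and -5.0 kcal/mol: this step lies inside that span. Take the barrier at B3LYP/def2-SVP of a next step computed alike and add the median of its class; the barrier at B3LYP-D3(BJ)/def2-SVP should lie within 1.4 kcal/mol of that: the sum lay that near in eight of ten or more of the steps counted. With nothing added this step's barriers at B3LYP/def2-SVP and at B3LYP-D3(BJ)/def2-SVP lie 6.9 kcal/mol apart; adding the median gives 51.2 kcal/mol and leaves 0.8 kcal/mol: within the allowance. This step is itself among the 51 steps counted.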